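Notes to self on the ketene and the alkyne. Start at the reactant end: two separate molecules, `O=C=C(F)F` and `C#CC(C)(C)OC`. With labels, the step as drawn is `O=[C:7]=[C:4](F)F.COC(C)(C)[C:5]#[CH:2]>>COC(C)(C)[C:5]1=[CH:2][C:4](F)(F)[C:7]1=O`.

As drawn, from left to right, this step is a [2+2] cycloaddition of a ketene with an alkyne to a cyclobutenone.

Read the left partner atom by atom. C7 carries the oxygen through a double bond and is double-bonded to C4 on its other side. C4 carries two fluorines and nothing else. Now the right partner. C5 and C2 are joined by a triple bond. C2 is the terminal carbon and carries a hydrogen. C5 carries a quaternary carbon, which in turn holds two methyl groups and a methoxy group.

In the drawn product the two partners are one molecule. C4 is bonded to C2 and C7 is bonded to C5, so two new bonds form, C4-C2 and C7-C5. C4-C7 drops to a single bond. C5-C2 is drawn as a double bond on the product side, where it was triple. The oxygen stays on C7, the fluorines stay on C4, and the methoxy-bearing group stays on C5. The product has a four-membered ring. The pairing is fixed by the drawing: the carbon with the fluorines meets the terminal alkyne carbon, and the carbon with the oxygen meets the substituted alkyne carbon.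

For the energies in these notes, unless something else is named, barriers are counted from the complex of the two partners and given in electronic energy, in the gas phase, at B3LYP-D3(BJ)/def2-SVP. For the bonds, by bond order is meant the Wiberg bond order in the IAO basis.

The drawing leaves the path itself open, so on to the questions. Where does the transition state lie? The transition state is reached at 18% of the stretch of the path in which the bonds change. And how far have the forming bonds come there? At the transition state the two forming bonds stand, on average, at 21% of their change in bond order; under 40% counts as early and over 60% as late, so it is early; the per cent of the stretch measures something else, the place on the way.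

Look at C4-C2 and C7-C5 at that point. 18% into the stretch of the path in which the bonds change, the electronic energy at B3LYP-D3(BJ)/def2-SVP in the gas phase stands at 7.4 kcal/mol above the complex of the two partners; C4-C2 is 2.74 Å long (bond order 0.09), C7-C5 is 1.98 Å long (0.33).

How high is the barrier? The saddle point comes out with a 7.4 kcal/mol barrier at B3LYP-D3(BJ)/def2-SVP in the gas phase, in electronic energy, above the complex of the two partners. Beside it stands a 10.1 kcal/mol barrier at ωB97M-V/def2-TZVP//B3LYP-D3(BJ)/def2-SVP in the gas phase, in electronic energy, above the complex of the two partners.

Do C4-C2 and C7-C5 change together, or one after the other? Along the path C4-C2 lags behind C7-C5. In numbers, C7-C5 has made half of its change by 24% of the stretch of the path in which the bonds change, and C4-C2 has made half of its change by 66% of that stretch. The path runs in two stages through a single transition state, with no minimum between them.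

Then C4-C2 and C7-C5 once more, at a point further on. 50% into the stretch of the path in which the bonds change, the electronic energy at B3LYP-D3(BJ)/def2-SVP in the gas phase stands at 1.8 kcal/mol above the complex of the two partners; C4-C2 is 2.50 Å long (bond order 0.33), C7-C5 is 1.57 Å long (0.78). From the point at 50% of that stretch the energy has 71.8 kcal/mol yet to fall to the minimum at the product end of the path. For the whole step the calculation gives a -70.0 kcal/mol reaction energy at B3LYP-D3(BJ)/def2-SVP in the gas phase, in electronic energy, between the minima at the two ends of the path.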